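I look at the drawing: `O=[S@:9]1[CH2:5][CH:2]=[CH:6][C@H:7](c2cccc(Cl)c2)[O:4]1>>O=[S:9]=[O:4].Clc1cccc(/[CH:7]=[CH:6]/[CH:2]=[CH2:5])c1`. C7 carries the chlorophenyl group and is bonded to the ring oxygen O4. C5 is a methylene next to S9, and S9 carries a second oxygen outside the ring. The ring has six atoms, and C2 and C6 share its double bond. Two bonds must break: C5-S9 and C7-O4. C5-C2 and C6-C7 rise to double bonds, C2-C6 drops to a single bond, and O4-S9 gains double-bond character.

The step drawn here, read from left to right, is a retro-hetero-Diels-Alder loss of sulfur dioxide from a sultine to a diene.

The forecaster reasoned that the chlorophenyl group on C7 would stabilize that carbon as the bond to oxygen lengthened. It reasoned that the fragments would gain a conjugated aryl diene and a very stable sulfur dioxide. The forecaster judged the barrier from those two points. For the reaction energy, the forecaster reasoned that the new pi bonds and the sulfur dioxide would almost compensate for the loss of two sigma bonds. It expected that compensation to stay incomplete, so the fragmentation should be uphill in electronic energy.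

Now I need an energy, and I fix the terms. The level is ωB97M-V/def2-TZVP//B3LYP-D3(BJ)/def2-SVP in the gas phase and the energies are given in electronic energy, unless something else is named; a barrier is counted from the reactant at its lowest located minimum.

For the saddle point, the calculation gives a barrier in electronic energy above the reactant at its lowest located minimum at ωB97M-V/def2-TZVP//B3LYP-D3(BJ)/def2-SVP in the gas phase that comes to 21.6 kcal/mol. The blind forecast of 23.0 kcal/mol for the barrier in electronic energy above the reactant at its lowest located minimum at ωB97M-V/def2-TZVP//B3LYP-D3(BJ)/def2-SVP in the gas phase lies 1.4 kcal/mol over the calculated value and counts as a hit.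

I commit to that number and go through the other kinds of energy. Zero-point energy comes next, and I write down a barrier in electronic energy with zero-point energy above the reactant at its lowest located minimum at ωB97M-V/def2-TZVP//B3LYP-D3(BJ)/def2-SVP in the gas phase that comes to 20.2 kcal/mol.

The enthalpy of activation is the enthalpy of the saddle point minus the enthalpy of the reactant. For enthalpy I note a barrier in enthalpy above the reactant at its lowest located minimum at ωB97M-V/def2-TZVP//B3LYP-D3(BJ)/def2-SVP in the gas phase that comes to 20.3 kcal/mol.

Free energy is the next kind, and I note a barrier in free energy (harmonic, 1 atm) above the reactant at its lowest located minimum at ωB97M-V/def2-TZVP//B3LYP-D3(BJ)/def2-SVP in the gas phase that comes to 19.8 kcal/mol. Changing the standard state gives a barrier in free energy (harmonic, 1 M) above the reactant at its lowest located minimum at ωB97M-V/def2-TZVP//B3LYP-D3(BJ)/def2-SVP in the gas phase that comes to 19.8 kcal/mol. Treating the low modes gives a barrier in free energy (low modes after Grimme, 1 atm) above the reactant at its lowest located minimum at ωB97M-V/def2-TZVP//B3LYP-D3(BJ)/def2-SVP in the gas phase that comes to 19.9 kcal/mol. With both changes I have a barrier in free energy (low modes after Grimme, 1 M) above the reactant at its lowest located minimum at ωB97M-V/def2-TZVP//B3LYP-D3(BJ)/def2-SVP in the gas phase that comes to 19.9 kcal/mol.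

Now I hold the structures still and change the method. Keeping the structures of the saddle point and of the minima on both sides as B3LYP-D3(BJ)/def2-SVP gave them, the barrier in electronic energy above the reactant at its lowest located minimum in the gas phase is 15.8 kcal/mol at B3LYP-D3(BJ)/def2-SVP, 14.8 kcal/mol at B3LYP-D3(BJ)/6-31G(d), 21.7 kcal/mol at M06-2X/def2-TZVP, 21.0 kcal/mol at PBE0-D3(BJ)/def2-SVP and 21.6 kcal/mol at ωB97M-V/def2-TZVP.

I take two of those gaps one at a time. Going from B3LYP-D3(BJ)/def2-SVP to M06-2X/def2-TZVP//B3LYP-D3(BJ)/def2-SVP, in electronic energy in the gas phase, raises the barrier, counted from the reactant at its lowest located minimum, by 5.9 kcal/mol. Going from B3LYP-D3(BJ)/def2-SVP to PBE0-D3(BJ)/def2-SVP//B3LYP-D3(BJ)/def2-SVP, in electronic energy in the gas phase, raises the barrier, counted from the reactant at its lowest located minimum, by 5.2 kcal/mol.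

Solvent comes next, one continuum at a time. Going from the gas phase to a conductor-like polarizable continuum model of toluene at B3LYP-D3(BJ)/def2-SVP, in electronic energy, moves the barrier, counted from the reactant at its lowest located minimum, by 0.2 kcal/mol, which counts as about the same. Going from the gas phase to the SMD (solvation model based on density) continuum model of toluene at B3LYP-D3(BJ)/def2-SVP, in electronic energy, moves the barrier, counted from the reactant at its lowest located minimum, by 0.1 kcal/mol, which counts as about the same. Going from the gas phase to a conductor-like polarizable continuum model of acetonitrile at B3LYP-D3(BJ)/def2-SVP, in electronic energy, moves the barrier, counted from the reactant at its lowest located minimum, by 0.4 kcal/mol, which counts as about the same. Going from the gas phase to the SMD (solvation model based on density) continuum model of acetonitrile at B3LYP-D3(BJ)/def2-SVP, in electronic energy, moves the barrier, counted from the reactant at its lowest located minimum, by 0.3 kcal/mol, which counts as about the same.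

That leaves the far side of the saddle point, where the step leads. The path ends with a 4.5 kcal/mol reaction energy in electronic energy between the minima at the two ends of the path at ωB97M-V/def2-TZVP//B3LYP-D3(BJ)/def2-SVP in the gas phase.

I also note a 4.1 kcal/mol reaction energy in electronic energy between the minima at the two ends of the path at B3LYP-D3(BJ)/def2-SVP in the gas phase.

The fragments apart show a 6.3 kcal/mol reaction energy in electronic energy between the separate, relaxed molecules of the two sides at ωB97M-V/def2-TZVP//B3LYP-D3(BJ)/def2-SVP in the gas phase.

The blind forecast of 7.0 kcal/mol for the reaction energy in electronic energy between the separate, relaxed molecules of the two sides at ωB97M-V/def2-TZVP//B3LYP-D3(BJ)/def2-SVP in the gas phase lies 0.7 kcal/mol over the calculated value and counts as a hit.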